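The reactant `CC1(C)CNNO1` is a saturated ring of five atoms, and the labelled drawing `C[C:4]1(C)[O:5][NH:6][NH:9][CH2:3]1` shows how they are linked. C4 bears two methyl groups and is bonded to the ring oxygen O5. C3 is a methylene carbon bonded to N9. O5, N6 and N9 form a chain inside the ring, and each of the two nitrogen atoms carries one hydrogen. Two ring bonds open in the step. C3-N9 breaks and C4-O5 breaks. The bond C4-C3 rises to a double bond, which gives the alkene `C=C(C)C`. The bond N6-N9 also rises to a double bond, and the three heteroatoms leave as one fragment, `[H]/[N:9]=[NH+:6]/[O-:5]`, drawn with a positive formal charge on N6 and a negative one on O5. The reacting atoms form a ring of five atoms at the transition state.

From the structures one would expect a single passage over one transition state with no intermediate on the way. The forecaster reasoned that the two breaking bonds are not equivalent. It reasoned that positive character could build on the carbon with two methyl groups, and that the oxygen should accept the departing electron density with ease. The forecaster judged the methylene carbon and its nitrogen to be the poorer pair for separating charge. The carbon-oxygen bond was therefore expected to stretch ahead of the carbon-nitrogen bond. The forecaster thought that the step would cost energy overall, and it inferred that the transition state should lie close to the products. The forecaster argued that breaking two single bonds to make a charge-separated fragment without a surrounding medium should be costly, and the barrier was guessed on that reasoning.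

Two conventions are needed for the walk along the path. For the energies, the level is B3LYP-D3(BJ)/def2-SVP in the gas phase and the energies are given in electronic energy, unless something else is named; a barrier is counted from the minimum at the reactant end of the path. For the bonds, by bond order is meant the Wiberg bond order in the IAO basis, by charge the IAO charge.

The place to look at the reactant end is the pair of ring bonds named above: 1% into the stretch of the path in which the bonds change, the electronic energy at B3LYP-D3(BJ)/def2-SVP in the gas phase stands at 5.5 kcal/mol above the minimum at the reactant end of the path; C3-N9 is 1.52 Å long (bond order 0.98), C4-O5 is 1.59 Å long (0.84). What matters next is the top of the profile and its position. The calculation gives a barrier of 35.1 kcal/mol in electronic energy above the minimum at the reactant end of the path at B3LYP-D3(BJ)/def2-SVP in the gas phase. On the same geometries it gives a barrier of 45.5 kcal/mol in electronic energy above the minimum at the reactant end of the path at ωB97M-V/def2-TZVP//B3LYP-D3(BJ)/def2-SVP in the gas phase. On the height: the blind forecast of 40.0 kcal/mol for the barrier in electronic energy above the minimum at the reactant end of the path at B3LYP-D3(BJ)/def2-SVP in the gas phase came out 4.9 kcal/mol too high. As for its position, the transition state comes at 47% of the stretch of the path in which the bonds change. On the character of the transition state: the blind forecast that the transition state would be late does not hold: judged by how far the bond changes have come, the transition state is central.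

The next question is how the two bond changes are spaced along the path. For the carbon-oxygen bond, C4-O5 reaches half of its change at 40% of the stretch of the path in which the bonds change. For the carbon-nitrogen bond, C3-N9 reaches half of its change at 46% of that stretch. On the sequence: the blind forecast that C4-O5 would change before C3-N9 along the path has the numbers leaning in its favour: they put C4-O5 ahead, though not by enough on every measure for a firm call.

Beyond the top, the thing to look at is the separation of the alkene carbons from the ends of the three-atom fragment: 97% into the stretch of the path in which the bonds change, the electronic energy at B3LYP-D3(BJ)/def2-SVP in the gas phase stands at 21.3 kcal/mol above the minimum at the reactant end of the path; C3-N9 is 2.56 Å long (bond order 0.07), C4-O5 is 2.53 Å long (0.05). On the shape of the path: the blind forecast that the path would run in one stage holds: the path has a single stage.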